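The drawing comes first: `[O-:2][C:4](CN(CCn1c2c(c(N)ncn2)nc1)C(=O)OC(C)(C)C)=O.[CH3:9][Cl:5]>>Nc1ncnc2n(cnc12)CCN(C[C:4](=O)[O:2][CH3:9])C(OC(C)(C)C)=O.[Cl-:5]`. O2 carries the formal negative charge and is bonded to C4, which also bears a doubly bonded oxygen and a methylene carbon. That methylene carbon is bonded to a nitrogen that also carries the tert-butoxycarbonyl group and a two-carbon chain to the fused ring system. C9 carries three hydrogens and Cl5. Between the two partners, the O2-C9 bond forms and the C9-Cl5 bond breaks. In kind, the step is a halide displacement at carbon by a carboxylate.

A drawing gives no energy, so what has to be known? How high is the barrier of this step? In which kind of energy is that height meant, and counted from what? A figure is worth nothing until those terms are stated, and here they are: numbers mean gas-phase electronic energy, measured from the separate molecules, unless said otherwise. OrbMol v2 (a neural network potential) produced both geometries and energies.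

The calculation gives the step a barrier that comes to 6.8 kcal/mol above the separate molecules, in electronic energy. Is a bare electronic energy the only figure to ask for? The next kind on hand is free energy, with its low modes treated after Grimme. In that treatment each vibration's entropy lies between that of a harmonic oscillator and that of a free rotor, and the softer the vibration, the closer to the rotor, while zero-point energy and enthalpy stay harmonic. Free energy (1 atm, 298 K, Grimme's treatment of low modes) instead of electronic energy raises the barrier counted from the isolated molecules by 11.5 kcal/mol. That leaves a barrier that comes to 18.3 kcal/mol above the separated molecules, in free energy. The barrier rests on a single initial conformer.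

One question remains: what happens to the count if the two partners are taken as one bound pair? From the two partners' complex the electronic barrier is 10.6 kcal/mol higher than from the isolated molecules. On that count this step has a barrier that comes to 17.4 kcal/mol above the two partners' complex, in electronic energy. The same saddle point, taken in free energy, has a barrier that comes to 18.5 kcal/mol above the complex of both partners, in free energy. The potential was fitted to ωB97M-V with def2-TZVPD.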